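`C/[N:7]=[N+:3](\C)[N-:1]C(=O)C(F)(F)F.CO[C:6](C)=[CH2:5]`

Which bonds among N7, N3, N1, C6 and C5 have to be made and which have to give up a double bond in `C/[N:7]=[N+:3](\C)[N-:1]C(=O)C(F)(F)F.CO[C:6](C)=[CH2:5]>>CO[C@@:6]1(C)[N:7](C)[N:3](C)[N:1](C(=O)C(F)(F)F)[CH2:5]1`, and what barrier does this step carry? The step drawn here, read from left to right, is a 1,3-dipolar cycloaddition of an azimine to an alkene. The bonds to be made are N7-C6 and N1-C5. N7-N3 drops to a single bond, C6-C5 drops to a single bond, and no bond breaks outright. The azimine `C/[N:7]=[N+:3](\C)[N-:1]C(=O)C(F)(F)F` is an open chain of three nitrogens, N7, N3 and N1. Its end atom N7 carries a methyl group and is double-bonded to the central atom N3. N3 carries the second methyl group and a positive formal charge. The other end atom, N1, is singly bonded to N3, has a negative formal charge and bears a trifluoroacetyl group, a carbonyl carbon with a trifluoromethyl group on it. The alkene `[CH2:5]=[C:6](C)OC` has two distinct ends. C5 is a methylene end with two hydrogens. C6 carries a methyl group and a methoxy group, joined through its oxygen, and has no hydrogen. The pairing as drawn puts the methyl-bearing end N7 on the methoxy-bearing carbon C6, and the acylated end N1 on the methylene end C5. The transition state of the step has the endo shape. Endo and exo go by the alkene's methyl group here, and not by its ether group. The product `CO[C@:6]1(C)[CH2:5][N:1](C(=O)C(F)(F)F)[N:3](C)[N:7]1C` holds one new ring of five atoms, three nitrogens and two carbons, with single bonds all round and no formal charges left. C6 is now a stereocentre, drawn with one configuration. Barriers from the separated molecules, in electronic energy, in the gas phase, on geometries optimised at B3LYP-D3(BJ)/def2-SVP. Between B3LYP-D3(BJ)/def2-SVP and B3LYP-D3(BJ)/def2-TZVP this step's barrier moves by +7.9 kcal/mol: from 7.8 kcal/mol to 15.7 kcal/mol. Over 162 steps of the class, computed alike, that change has a median of +6.4 kcal/mol; its middle eight tenths run from +4.5 kcal/mol to +7.8 kcal/mol: this step lies over the upper end of that span. The barrier at B3LYP-D3(BJ)/def2-SVP with the class's median added came within 1.9 kcal/mol of the barrier at B3LYP-D3(BJ)/def2-TZVP in eight of ten or more of these steps: allow for as much on a next step of the class. For this step the sum is 14.2 kcal/mol and the barrier at B3LYP-D3(BJ)/def2-TZVP 15.7 kcal/mol: 1.5 kcal/mol apart, within the allowance; the allowance is the longer of the span's two sides, so a step beyond the span's nearer end can still lie within the allowance; with nothing added the two barriers lie 7.9 kcal/mol apart; this step is one of the 162 steps counted.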